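In `C1CC1[C:1](C1CC1)=[O+:8][O-:7].N#CCC[NH2:6]>>N#CCC[NH:6][C:1](C1CC1)(C1CC1)[O:8][OH:7]`, the bonds to be made are C1-N6 and O7-H6, and the bond to be broken is N6-H6. As drawn, from left to right, this step is an addition of an N-H bond across a carbonyl oxide. The carbonyl oxide on the left is a three-atom chain of C1, O8 and O7: C1 is joined to O8 by a double bond, O8 carries a formal positive charge, and the terminal O7 carries a formal negative charge. Two cyclopropyl groups sit on C1, each attached through one ring carbon, and C1 bears no hydrogen. The partner is an amine: N6 carries two hydrogens, H6 being one of them, and a chain of two methylene groups that ends in a cyano group. The right side is a single molecule with no formal charges. C1-O8 drops to a single bond, and C1 has four single bonds in the product, to N6, to O8 and to the two cyclopropyl groups. N6 there carries C1, the chain with the cyano group and one hydrogen. H6 passes from N6 to O7, which becomes the end of a hydroperoxy group on C1, with O8 between C1 and O7. By reaction energy is meant the difference between the separate, relaxed molecules of the two sides; the energies are electronic, in the gas phase; both levels are run on one set of geometries, from B3LYP-D3(BJ)/def2-SVP. The reaction energy of this step is -41.6 kcal/mol at M06-2X/def2-TZVP, -41.7 kcal/mol at ωB97M-V/def2-TZVP: the reaction energy shifts by -0.1 kcal/mol. Among the 41 steps counted for this class, the shift has a median of +0.9 kcal/mol, eight of ten from +0.4 kcal/mol to +1.6 kcal/mol; among those counted, this step lies under that span. Given a further step of the class, the estimate of the reaction energy at ωB97M-V/def2-TZVP is the value at M06-2X/def2-TZVP plus 0.9 kcal/mol, usually to within 0.7 kcal/mol (how far that span reaches from its median); that margin is on the change of level alone; the margin, 0.7 kcal/mol, is more than half of the median's 0.9 kcal/mol: the rule tells which way the reaction energy shifts rather than by how much. This step by the rule: -41.6 kcal/mol plus 0.9 kcal/mol comes to -40.7 kcal/mol, where ωB97M-V/def2-TZVP gives -41.7 kcal/mol, 1.0 kcal/mol away, outside the margin; the rule aside, only 0.1 kcal/mol separates the value at M06-2X/def2-TZVP from the value at ωB97M-V/def2-TZVP: the estimate lies further off than that.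

How often such an estimate holds was counted on some computed cases of the class; for further cases it may hold less often.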